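Here is today's step, and keep your eye on the labels: `OC[CH:6](O)[CH2:5][OH:2]>>OC[C:6](O)([OH:2])[CH3:5]`. The forecaster pictured an exchange of places, with a hydroxyl group and a hydrogen trading carbons between the neighbours C5 and C6.

What do the drawings show you? O2 sits on C5 on the left and on C6 on the right, and H6 sits on C6 on the left and on C5 on the right. So C5-H6 and C6-O2 form, while C6-H6 and C5-O2 break: two bonds made and two lost in the same step. The terminal carbon C5 ends up as a methyl group, and the central carbon C6 ends up carrying two hydroxyl groups.

What did that suggest about the climb? The forecaster pictured both migrating groups straddling the carbon pair at once, in a tight four-centred arrangement. It reasoned that such an arrangement would offer poor orbital overlap. It thought that a hydride shift alone would be costly in a neutral closed-shell molecule, and it argued that a hydroxyl group migrating in concert would add to that cost. The forecaster judged that the barrier should resemble those of forbidden-type four-membered rearrangements.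

And the saddle point itself? The forecaster expected both migrating groups to stand midway between their carbons. It reasoned that the two ends would be alike as neutral polyols, and it concluded that the transition state should be roughly symmetric and central. The forming C5-H6 bond should be stretched past a normal carbon-hydrogen length, and the breaking C5-O2 bond should be stretched but unbroken.

Now the calculation. Before you touch an energy, fix the convention: barriers are counted from the minimum at the reactant end of the path; unless something else is named they are given in electronic energy, in the gas phase, at ωB97M-V/def2-TZVP//B3LYP-D3(BJ)/def2-SVP. Where do the two ends of the path lie relative to each other? The calculation gives a reaction energy of -13.8 kcal/mol in electronic energy between the minima at the two ends of the path at ωB97M-V/def2-TZVP//B3LYP-D3(BJ)/def2-SVP in the gas phase. And how high is the climb? The computed answer is a barrier of 95.9 kcal/mol in electronic energy above the minimum at the reactant end of the path at ωB97M-V/def2-TZVP//B3LYP-D3(BJ)/def2-SVP in the gas phase. The blind forecast of 82.0 kcal/mol for the barrier in electronic energy above the minimum at the reactant end of the path at ωB97M-V/def2-TZVP//B3LYP-D3(BJ)/def2-SVP in the gas phase was 13.9 kcal/mol too low.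

What does the saddle point look like? The optimised structure has a single imaginary frequency of 1296i cm-1. Of the stretching of the four forming and breaking bonds in the imaginary mode, C5-H6 makes up 52%, and of the stretching of the four forming and breaking bonds in the imaginary mode, C6-H6 makes up 36%.

Now follow the bonds one at a time. Start with the bond the hydrogen comes to: the path shows a C5-H6 distance of 1.10 Å at the product end of the path, and the saddle point shows a C5-H6 distance of 1.47 Å at the transition state. The forecast of 1.35 Å for C5-H6 was 0.12 Å too short. On the carbon that gives up its oxygen, the path opens with a C5-O2 distance of 1.41 Å at the reactant end of the path, and the saddle point shows a C5-O2 distance of 1.98 Å at the transition state. The forecast of 1.90 Å for C5-O2 was 0.08 Å too short, which counts as a hit. The remaining two bonds complete the ring of four atoms at the saddle point. The hydrogen's old bond runs from a C6-H6 distance of 1.11 Å at the reactant end of the path to a C6-H6 distance of 1.68 Å at the transition state. The new oxygen bond runs from a C6-O2 distance of 2.30 Å to a C6-O2 distance of 1.43 Å at the product end of the path.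

Now for the electrons. By bond order is meant the Wiberg bond order in the IAO basis, by charge the IAO charge, at B3LYP-D3(BJ)/def2-SVP. For the migrating hydrogen, the calculation places 0.11 e on H6 at the reactant end of the path and -0.07 e on H6 at the transition state. For the migrating oxygen, it places -0.54 e on O2 at the reactant end of the path and -0.83 e on O2 at the transition state. The central carbon comes next, with 0.09 e on C6 at the reactant end of the path and 0.36 e on C6 at the transition state. The terminal carbon has -0.03 e on C5 at the reactant end of the path and -0.17 e on C5 at the transition state.

How far has each bond come? The bond order of C5-H6 at the transition state, 0.44, is larger than that of C6-O2, 0.17. The bond order of C5-O2 at the transition state, 0.33, is larger than that of C6-H6, 0.26. These bond orders put both migrating groups nearer to C5 than to C6, rather than midway as the forecaster expected. For the forming pair, C5-H6 has covered 45% of the way to its product bond order at the transition state, and C6-O2 has covered 15% of the way to its product bond order. For the breaking pair, C6-H6 has covered 72% of the way to its product bond order, and C5-O2 has covered 68% of the way to its product bond order. At the transition state, C6-H6 and C5-O2 are about equally far along. Along the path C6-H6 changes before C6-O2, and along the path C6-O2 lags behind C5-O2. Along the path the bonds change in one stage. Where does that leave the saddle point on the path? The four forming and breaking bonds have made 50% of their change in bond order on average at the transition state. The blind forecast that the transition state would be central holds: the transition state is central.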